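Let us put both molecules on the board, the azide `Clc1ccccc1[N:4]=[N+:9]=[N-:7]` and the alkene `CO/[CH:5]=[CH:1]/[N+](=O)[O-]`. We start with the azide. N4 carries the ortho-chlorophenyl ring, N9 stands in the middle of the chain, and N7 is the terminal nitrogen, with no substituent on it. Now the alkene. C5 carries the methoxy group, C1 carries the nitro group, and each of these two carbons keeps one hydrogen. Each partner has two different ends, so two ways of joining them exist.

One way is the path we call nitro-bearing carbon at terminal nitrogen: `Clc1ccccc1[N:4]=[N+:9]=[N-:7].CO/[CH:5]=[CH:1]/[N+](=O)[O-]>>CO[C@H:5]1[N:4](c2ccccc2Cl)[N:9]=[N:7][C@@H:1]1[N+](=O)[O-]`. The new bonds here are N4-C5 and N7-C1, and the methoxy carbon ends up bonded to the aryl nitrogen. The other way, nitro-bearing carbon at substituted nitrogen, swaps the partners: `Clc1ccccc1[N:4]=[N+:9]=[N-:7].CO/[CH:5]=[CH:1]/[N+](=O)[O-]>>CO[C@@H:5]1[N:7]=[N:9][N:4](c2ccccc2Cl)[C@H:1]1[N+](=O)[O-]`. Here N4-C1 and N7-C5 form, and the nitro carbon is the one bonded to the aryl nitrogen. N9 takes up no new bond on either path. In both products two bonds have formed and a ring of five atoms has closed, three nitrogens and two carbons. In both, the old double bond between C1 and C5 drops to a single bond, and N4-N9 drops to a single bond as well.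

What would one expect from these drawings alone? The forecaster reasoned that the methoxy oxygen would push density through the double bond toward the nitro group. In the forecaster's view C1 would be the nucleophilic carbon and C5 the electrophilic one. The azide was mistakenly thought to have its nucleophilic end at N7 and its electrophilic end at N4; in an azide the substituted nitrogen is the nucleophilic end and the terminal nitrogen the electrophilic one. On the forecaster's mistaken premise, the best match should pair N7 with C5 and N4 with C1. The forecaster judged that the other pairing would be mismatched. The forecaster expected that the nitro-bearing carbon at substituted nitrogen path would have the lower barrier. The forecaster also guessed a definite figure for the gap between the two barriers.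

Unless something else is named, barriers are counted from the separated molecules and given in electronic energy, in the gas phase, at ωB97M-V/def2-TZVP//B3LYP-D3(BJ)/def2-SVP. The blind forecast that the nitro-bearing carbon at substituted nitrogen path would have the lower barrier does not hold: the barrier in electronic energy above the separated molecules at ωB97M-V/def2-TZVP//B3LYP-D3(BJ)/def2-SVP in the gas phase on the nitro-bearing carbon at substituted nitrogen path, 21.1 kcal/mol, is higher than that on the nitro-bearing carbon at terminal nitrogen path, 17.5 kcal/mol. As to the size, the blind forecast of 3.0 kcal/mol for the gap by which the nitro-bearing carbon at substituted nitrogen path would lie below the other, both barriers taken in electronic energy above the separated molecules at ωB97M-V/def2-TZVP//B3LYP-D3(BJ)/def2-SVP in the gas phase, came out 6.6 kcal/mol too large.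

In the calculation, the barrier in electronic energy above the separated molecules at ωB97M-V/def2-TZVP//B3LYP-D3(BJ)/def2-SVP in the gas phase of the nitro-bearing carbon at substituted nitrogen path lies 3.6 kcal/mol above that of the nitro-bearing carbon at terminal nitrogen path. On these two barriers, the nitro-bearing carbon at terminal nitrogen path is favoured over the nitro-bearing carbon at substituted nitrogen path, of the paths computed. Beside them stands a second pair of barriers: the barrier in electronic energy above the separated molecules at B3LYP-D3(BJ)/def2-SVP in the gas phase on the nitro-bearing carbon at substituted nitrogen path, 16.6 kcal/mol, is higher than that on the nitro-bearing carbon at terminal nitrogen path, 13.2 kcal/mol. Turning to the products of the two paths, the reaction energy in electronic energy between the separate, relaxed molecules of the two sides at ωB97M-V/def2-TZVP//B3LYP-D3(BJ)/def2-SVP in the gas phase on the nitro-bearing carbon at substituted nitrogen path, -29.2 kcal/mol, is lower than that on the nitro-bearing carbon at terminal nitrogen path, -27.3 kcal/mol.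

Now we walk each path up to its saddle point and ask how far the bonds have come. Charges are IAO charges and bond orders are Wiberg bond orders in the IAO basis, at B3LYP-D3(BJ)/def2-SVP. Take the pair N4-C5 and N7-C1: the transition state of the nitro-bearing carbon at terminal nitrogen path is early. Now the pair N4-C1 and N7-C5: the transition state of the nitro-bearing carbon at substituted nitrogen path is central. Measured by bond order, the mean share of their change in bond order that the two forming bonds have made at the transition state of the nitro-bearing carbon at terminal nitrogen path, 39%, and that at the transition state of the nitro-bearing carbon at substituted nitrogen path, 41%, are about the same.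

How evenly do the two new bonds grow on each path? The synchronicity at the transition state of the nitro-bearing carbon at terminal nitrogen path, 0.98, is larger than that at the transition state of the nitro-bearing carbon at substituted nitrogen path, 0.87.

Next we look at the atoms that carry the new bonds, beginning with the two carbons. We find a charge of 0.13 e on C5 at the transition state of the nitro-bearing carbon at terminal nitrogen path and a charge of -0.17 e on C1. The two carbons on the other path show a charge of 0.09 e on C5 at the transition state of the nitro-bearing carbon at substituted nitrogen path and a charge of -0.10 e on C1.

Then come the two ends of the azide. The charge on N4 at the transition state of the nitro-bearing carbon at terminal nitrogen path, -0.18 e, is more negative than that at the transition state of the nitro-bearing carbon at substituted nitrogen path, -0.15 e. The charge on N7 at the transition state of the nitro-bearing carbon at terminal nitrogen path, -0.14 e, is more positive than that at the transition state of the nitro-bearing carbon at substituted nitrogen path, -0.18 e.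

Does the charge on N7 at the transition state go with the barrier in this pair?

In this pair the lower barrier in electronic energy above the separated molecules at ωB97M-V/def2-TZVP//B3LYP-D3(BJ)/def2-SVP in the gas phase goes with the less negative charge on N7 at the transition state.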